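A: The forecaster thought first of a carbon substituent migrating. The reactant is `[H]/[N:3]=[C:7](\N)[CH2:6]/[CH:4]=N/O`, the product `[CH2:6]=[C:7](N)[NH:3]/[CH:4]=N/O`. C4, the oxime carbon, sits on the methylene carbon C6, and C6 sits on C7, which also carries the imine nitrogen N3.

B: Which bonds are at stake, as drawn?

A: C6-C4 breaks and C4-N3 forms. Along with that, C7-N3 drops to a single bond and C6-C7 rises to a double bond. The reacting atoms C4, C6, C7 and N3 make a ring of four atoms at the transition state.

B: How did the forecaster get from that to a barrier?

A: The forecaster reasoned that such a shift would be very costly for a saturated carbon. It thought that the unsaturated C4 could interact with both termini at once, and that the nitrogen lone pairs of the amidine could help with a positive charge building up on the bridging carbon. That was expected to make the migration cheaper than a plain alkyl one. The forecaster argued that the four-membered arrangement and the strong carbon-carbon bond would still keep the barrier high.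

B: And the geometry at the saddle point?

A: The forecaster pictured C4 roughly equidistant from C6 and N3, since the bridging interaction should need that. Both partial bonds were expected to be long. The breaking bond should be somewhat the longer of the two, the forecaster reasoned, since a carbon-carbon bond would be longer than a carbon-nitrogen bond from the start.

B: Where on the path did it put the transition state?

A: The forecaster judged that the exchange of functional groups should be roughly thermoneutral, so the saddle point should lie about midway.

B: Then to the calculation. Begin with the forming bond.

A: The optimised saddle point has a C4-N3 distance of 1.57 Å at the transition state. On that contact, the forecast of 1.95 Å for C4-N3 came out 0.38 Å too long.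

B: What does the bond end up as?

A: The path ends with a C4-N3 distance of 1.38 Å at the product end of the path.

B: Now the breaking bond.

A: It starts from a C6-C4 distance of 1.49 Å at the reactant end of the path, and the saddle point shows a C6-C4 distance of 1.77 Å at the transition state. The forecast of 2.05 Å for C6-C4 came out 0.28 Å too long.

B: Is it a proper saddle point, and what moves in the mode?

A: It has a single imaginary frequency of 531i cm-1. Within that motion, C6-C4 makes up 64% of the stretching of the two forming and breaking bonds in the imaginary mode.

B: Lengths are one measure. How far have the bonds come electronically?

A: A convention is needed here: by bond order is meant the Wiberg bond order in the IAO basis, by charge the IAO charge, at B3LYP-D3(BJ)/def2-SVP. By that measure, C4-N3 stands at 67% of its change in bond order at the transition state, while C6-C4 stands at 32% of its change in bond order.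

B: And the pair as a whole?

A: In the computed bond orders, the two forming and breaking bonds have made 49% of their change in bond order on average. As for the place of the saddle point on the path, the blind forecast that the transition state would be central holds: the saddle point is central.

B: Does the backbone show the shift too?

A: The calculation finds a bond order of 1.46 for C7-N3 at the transition state and a bond order of 1.09 for C6-C7.

B: What about the charge on the migrating carbon?

A: C4 carries 0.02 e on C4 at the reactant end of the path and 0.13 e on C4 at the transition state.

B: That leaves the energies. How are they counted?

A: For everything that comes now, barriers are counted from the minimum at the reactant end of the path; unless something else is named they are given in electronic energy, in the gas phase, at M06-2X/def2-TZVP//B3LYP-D3(BJ)/def2-SVP.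

B: What separates the two ends of the path?

A: The two minima are separated by a 6.4 kcal/mol reaction energy in electronic energy between the minima at the two ends of the path at M06-2X/def2-TZVP//B3LYP-D3(BJ)/def2-SVP in the gas phase. At this level, the step is more uphill than the roughly thermoneutral exchange that the forecaster expected.

B: And the height of the climb?

A: The migration has to pass a 66.4 kcal/mol barrier in electronic energy above the minimum at the reactant end of the path at M06-2X/def2-TZVP//B3LYP-D3(BJ)/def2-SVP in the gas phase. Regarding this height, the blind forecast of 48.0 kcal/mol for the barrier in electronic energy above the minimum at the reactant end of the path at M06-2X/def2-TZVP//B3LYP-D3(BJ)/def2-SVP in the gas phase came out 18.4 kcal/mol too low.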